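Bonds to make and break, read from the drawing: `CO[B:3](OC)[C@H:5]1[CH:7]=[CH:8][CH:1]=[C:9]1OC>>CO[B:3](OC)[C@@H:7]1[CH:5]=[C:9](OC)[CH:1]=[CH:8]1`. B3-C7 forms and B3-C5 breaks. The step drawn here, read from left to right, is a [1,5]-sigmatropic shift of a boryl group around a cyclopentadiene ring. The reactant is a five-membered carbon ring, a cyclopentadiene, with one saturated ring carbon, C5. C5 carries a hydrogen and the boron atom B3, and B3 bears two methoxy groups. The ring neighbours of C5 are C7, with a hydrogen, and C9, with a third methoxy group. C7-C8 and C1-C9 are the two ring double bonds, joined by the single bond C8-C1. In the product the saturated ring carbon is C7, which now bears B3 beside its hydrogen. C5-C9 rises to a double bond and C8-C1 rises to a double bond, while C7-C8 drops to a single bond and C1-C9 drops to a single bond. C5 is now an alkene carbon bearing one hydrogen and no boron. On geometries from B3LYP-D3(BJ)/def2-SVP throughout: electronic energies in the gas phase, with barriers from the reactant at its lowest located minimum. Between B3LYP-D3(BJ)/def2-SVP and ωB97M-V/def2-TZVP this step's barrier moves by +1.0 kcal/mol: from 14.6 kcal/mol to 15.6 kcal/mol. Computed alike, 92 steps of its class show a median move of -0.7 kcal/mol; the middle eight tenths reach from -2.2 kcal/mol to +0.2 kcal/mol: this step lies over the upper end of that span. The class's median move, -0.7 kcal/mol, is smaller than the allowance, so it is the allowance that counts; for a next step computed alike, put the ωB97M-V/def2-TZVP barrier at the B3LYP-D3(BJ)/def2-SVP barrier plus the class's median, allowance 1.5 kcal/mol: eight of ten or more of the counted steps lay inside. The bare distance between this step's two barriers is 1.0 kcal/mol; the median puts the sum at 13.9 kcal/mol, a distance of 1.7 kcal/mol: outside the allowance; here the barrier at B3LYP-D3(BJ)/def2-SVP taken as it is lies nearer than the sum. This step is itself among the 92 steps counted.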